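The question: which bonds change in the step `C=C/[CH:6]=[N+:5](/C)[O-:7].N#CC[CH:3]=[CH2:8]>>C=C[C@H:6]1[N:5](C)[O:7][CH2:8][C@@H:3]1CC#N`, and how high is its barrier?

C6 of the nitrone carries a vinyl group and one hydrogen, and a double bond joins it to N5. N5 carries a methyl group and O7; as drawn, N5 bears the formal positive charge and O7 the formal negative charge. The three atoms C6, N5 and O7 are the reacting part of this partner. The other partner is an alkene with a methylene end, C8, and an inner carbon, C3, which carries one hydrogen and a cyanomethyl group. Its reacting part is the double bond between C3 and C8.

The drawn product tells what ends up joined to what. C6 is bonded to C3 and O7 is bonded to C8, so two bonds form and a ring closes through C6, N5, O7, C8 and C3. C6-N5 drops to a single bond, and C3-C8 drops to a single bond. The formal charges on N5 and O7 are gone in the product, and these two atoms remain neighbours in the ring, with the methyl group still on N5. C8 is now a ring methylene between O7 and C3. The vinyl group on C6 and the cyanomethyl group on C3 stand outside the ring, and the cyano group and the vinyl double bond stay as drawn.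

All of these changes belong to the same step. At its saddle point the reacting atoms form a ring of five atoms, and the shape is endo. What remains of the question is the height of that saddle point.

Each number in a solvent rests on single points at the gas-phase geometries, in electronic energy at B3LYP-D3(BJ)/def2-SVP, and is set against the gas phase; the barrier is counted from the complex of the two partners; up to 0.5 kcal/mol counts as about the same. For the passage through this endo saddle point the calculation finds a barrier of 20.0 kcal/mol in the gas phase. In the conductor-like model acetonitrile raises the barrier by 0.8 kcal/mol and toluene raises it by 0.4 kcal/mol: the second counts as about the same as in the gas phase. In SMD acetonitrile raises the barrier by 0.5 kcal/mol and toluene raises it by 0.7 kcal/mol: the first counts as about the same as in the gas phase. The conductor-like model and SMD lie within 0.5 kcal/mol of each other in the barrier, for each solvent. Charges are IAO charges. The labelled atoms are C6, N5 and O7 of the nitrone and C3 and C8 of the alkene; at them C6-C3 and O7-C8 form, while C6-N5 and C3-C8 each drop to a single bond. The labelled atoms bear 0.31 e less charge, whatever its sign, at the transition state than at the reactant end of the path. Take 100 steps computed alike whose labelled atoms bear over 0.10 e less charge, signs aside, at the transition state: acetonitrile in the conductor-like model lowers the barrier in 31 of them, leaves it about the same in 37 and raises it in 32; this step is among the 32 with the higher barrier; in SMD acetonitrile leaves this step's barrier about the same.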